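`COC/[C:2](=[C:9](\C)[CH-:1][N+:6](C)=[CH2:10])[CH3:3]`

We have one bond to make, H3-C10, and one to break, H3-C3, and here they are on the board: `COC/[C:2](=[C:9](\C)[CH-:1][N+:6](C)=[CH2:10])[CH3:3]>>COC[C:2](/[C:9](C)=[CH:1]\[N:6](C)[CH3:10])=[CH2:3]`. The step drawn here, read from left to right, is a [1,6] shift of hydrogen from a methyl group, cis to the dipole on the far carbon of the vinyl group, to the methylene end of a vinyl azomethine ylide, giving an N-methyl-1-aminodiene.

Let us read the left-hand structure atom by atom. C3 is a methyl carbon on C2, and C2 also carries the methoxymethyl group. C2 is double-bonded to C9, and C9 carries a methyl group and C1. C1 bears the negative formal charge and is bonded to N6, which bears the positive one. N6 carries a methyl group and is double-bonded to C10, the methylene end. Counting along the chain from C3 through C2, C9, C1 and N6 to C10, we reach six atoms.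

Now the right-hand structure. C10 is a methyl carbon that holds the former H3, and the formal charges on C1 and N6 are gone. In the same step, C3-C2 rises to a double bond and C9-C1 rises to a double bond, while C2-C9 drops to a single bond and N6-C10 drops to a single bond. The methoxymethyl group on C2 and the methyl groups on C9 and N6 stand unchanged on both sides of the arrow.

The drawing gives us no heights, so we put three questions on the board. How high is the saddle point that carries H3 from C3 to C10? How far does that height differ from one level to another? And what is the reaction energy at each level? The saddle point and the minima on both sides are optimised at B3LYP-D3(BJ)/def2-SVP, and every other level here is a single point on those geometries.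

We fix our convention now: energies are given in electronic energy at B3LYP-D3(BJ)/def2-SVP in the gas phase and a barrier is counted from the reactant at its lowest located minimum, unless something else is named. Let us take the other levels one at a time, beginning with the change of basis set: from B3LYP-D3(BJ)/def2-SVP to B3LYP-D3(BJ)/def2-TZVP//B3LYP-D3(BJ)/def2-SVP the barrier, counted from the reactant at its lowest located minimum, rises by 2.0 kcal/mol; both barriers are in electronic energy in the gas phase. The next single point brings in a different name of method: from B3LYP-D3(BJ)/def2-SVP to PBE0-D3(BJ)/def2-TZVP//B3LYP-D3(BJ)/def2-SVP the barrier, counted from the reactant at its lowest located minimum, moves by 0.3 kcal/mol: the two values count as about the same; both barriers are in electronic energy in the gas phase. The third single point completes the set: from B3LYP-D3(BJ)/def2-SVP to ωB97M-V/def2-TZVP//B3LYP-D3(BJ)/def2-SVP the barrier, counted from the reactant at its lowest located minimum, rises by 3.0 kcal/mol; both barriers are in electronic energy in the gas phase.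

With the shifts on the board, we write the barriers themselves in the same sequence. Level after level on the same structures (the saddle point and the minima on both sides, from B3LYP-D3(BJ)/def2-SVP), the barrier in electronic energy above the reactant at its lowest located minimum in the gas phase reads 3.3 kcal/mol at B3LYP-D3(BJ)/def2-SVP, 5.3 kcal/mol at B3LYP-D3(BJ)/def2-TZVP, 3.6 kcal/mol at PBE0-D3(BJ)/def2-TZVP and 6.3 kcal/mol at ωB97M-V/def2-TZVP.

Now the other end of the path, where the former H3 is bonded to C10. At the level of the geometry, the calculation arrives at a -21.5 kcal/mol reaction energy in electronic energy between the reactant and the product, each at its lowest located minimum at B3LYP-D3(BJ)/def2-SVP in the gas phase. The first single point gives a -20.9 kcal/mol reaction energy in electronic energy between the reactant and the product, each at its lowest located minimum at B3LYP-D3(BJ)/def2-TZVP//B3LYP-D3(BJ)/def2-SVP in the gas phase. Next on the board comes a -20.6 kcal/mol reaction energy in electronic energy between the reactant and the product, each at its lowest located minimum at PBE0-D3(BJ)/def2-TZVP//B3LYP-D3(BJ)/def2-SVP in the gas phase. The closing entry is a -25.1 kcal/mol reaction energy in electronic energy between the reactant and the product, each at its lowest located minimum at ωB97M-V/def2-TZVP//B3LYP-D3(BJ)/def2-SVP in the gas phase.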